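What is the barrier of this step, and what may I allow for on a next step of its kind?

Start with the groups on the reacting atoms, as drawn: `[H]/N=[CH:1]\[N+:6]([C-:4]=C)=[CH:7]\C>>[H]/N=[CH:1]\[C:4](=C)/[N:6]=[CH:7]\C`. In this step, as in every member of its class, a carbon-carbon bond forms and a carbon-nitrogen bond breaks; the members are steps that start from one molecule, all from a public data set and recomputed here. Membership goes by the changing bonds and by which of them share an atom, not by what else the molecule bears; the largest member has 10 non-hydrogen atoms.

The reactant is one open-chain molecule of seven non-hydrogen atoms, five carbons and two nitrogens, and it bears two opposite formal charges on neighbouring atoms. N6 carries the positive charge and has three carbon neighbours: a single bond to C1, a single bond to C4 and a double bond to C7. C4 carries the negative charge and has a double bond to a methylene end, with N6 as its one other neighbour. C1 bears one hydrogen and a double bond to an imine nitrogen, which bears a hydrogen of its own. C7 bears one hydrogen and a methyl group. C1 and C4 are both bonded to N6 and have no bond to each other. In this step the C4-C1 bond forms and the C1-N6 bond breaks, and C1 with its imine group passes from N6 to C4. The product carries no formal charges: C4 now bears C1, N6 and the methylene end, and N6 has C4 and C7 as its two neighbours.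

Gas phase, electronic energies, barriers from the minimum at the reactant end of the path; the geometries come from B3LYP-D3(BJ)/def2-SVP. This step's barrier reads 26.7 kcal/mol at M06-2X/def2-TZVP and 28.3 kcal/mol at ωB97M-V/def2-TZVP, a move by +1.6 kcal/mol. In its class, 155 steps computed alike, the same change comes to -0.4 kcal/mol in the median and to between -1.3 kcal/mol and +1.2 kcal/mol in eight of ten: this step lies over the upper end of that span. A small median move, -0.4 kcal/mol: the allowance is what to mind; what carries over to a next step computed alike is the barrier at M06-2X/def2-TZVP plus the class's median, with an allowance of 1.6 kcal/mol, as an estimate of the barrier at ωB97M-V/def2-TZVP: the sum lay that near in eight of ten or more of the steps counted. This step itself: 26.7 kcal/mol at M06-2X/def2-TZVP against 28.3 kcal/mol at ωB97M-V/def2-TZVP, 1.6 kcal/mol apart; with the median added 26.3 kcal/mol, 2.0 kcal/mol apart: outside the allowance; for this one step adding the median widens the miss. This step is one of the 155 steps counted.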